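`Cl/[CH:8]=[CH:5]/COC/[CH:3]=[CH:4]/[CH:2]=[CH2:7]`

Let us take this case slowly, starting from the bonds. Two new bonds are needed: C7-C8 forms and C3-C5 forms. Nothing is marked as breaking outright. Three drawn double bonds give way instead: C7-C2 drops to a single bond, C4-C3 drops to a single bond, and C8-C5 drops to a single bond. Between them, C2-C4 rises to a double bond. You can follow every label in the reaction as drawn: `Cl/[CH:8]=[CH:5]/COC/[CH:3]=[CH:4]/[CH:2]=[CH2:7]>>Cl[C@H:8]1[CH2:7][CH:2]=[CH:4][C@H:3]2COC[C@@H:5]21`.

Now look at the starting material, `Cl/[CH:8]=[CH:5]/COC/[CH:3]=[CH:4]/[CH:2]=[CH2:7]`. One chain carries everything. C7, C2, C4 and C3 make up a butadiene unit at one end. C8 and C5 make up an alkene at the other end, and C8 bears the chlorine. What links the two ends? A methylene group, an oxygen and a second methylene group, running from C3 to C5. So the reaction takes place inside one molecule, and the product `Cl[C@H:8]1[CH2:7][CH:2]=[CH:4][C@H:3]2COC[C@@H:5]21` has two fused rings. One is a six-membered carbon ring that holds the new double bond and the chlorine. The other is a five-membered ring that contains the oxygen. The shape of the transition state is given as trans.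

What is open? You have four things to ask. Where do the atoms stand, and what is the energy, near the start of the stretch in which the bonds change? Where on that stretch does the transition state lie? How high is the barrier? And how does each of the two new bonds progress?

Two conventions come before any number. On the electronic side, charges are IAO charges and bond orders are Wiberg bond orders in the IAO basis. On the energy side, what follows is electronic energy at B3LYP-D3(BJ)/def2-SVP in the gas phase wherever nothing else is named, with each barrier counted from the minimum at the reactant end of the path.

Start near the reactant end and look at the two pairs of carbon atoms that have to meet. In the calculation, at 23% of the stretch of the path in which the bonds change the electronic energy at B3LYP-D3(BJ)/def2-SVP in the gas phase is 18.4 kcal/mol above the minimum at the reactant end of the path, with C7-C8 at 2.60 Å (bond order 0.12), C3-C5 at 2.39 Å (0.14).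

Where is the top? On the computed path the transition state lies at 45% of the stretch of the path in which the bonds change. There is also a verdict by bond progress: judged by how far the bond changes have come, the transition state is early. Does the path pause anywhere? As for its form, the path runs in one stage.

How high is that top? The saddle point stands for a barrier in electronic energy above the minimum at the reactant end of the path at B3LYP-D3(BJ)/def2-SVP in the gas phase that comes to 22.8 kcal/mol. A second treatment on the same geometry yields a barrier in electronic energy above the minimum at the reactant end of the path at ωB97M-V/def2-TZVP//B3LYP-D3(BJ)/def2-SVP in the gas phase that comes to 27.7 kcal/mol.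

Now the progress of the two new bonds, each taken by itself. For one of them, C7-C8 reaches half of its change at 56% of the stretch of the path in which the bonds change. For the other, C3-C5 reaches half of its change at 54% of that stretch.

Finally, go to the product end and look at the same two carbon pairs, now inside the rings. Here at 97% of the stretch of the path in which the bonds change the electronic energy at B3LYP-D3(BJ)/def2-SVP in the gas phase is 19.9 kcal/mol below the minimum at the reactant end of the path, with C7-C8 at 1.73 Å (bond order 0.93), C3-C5 at 1.65 Å (0.91).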